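Bonds to make and break, starting from `C[C:2]([CH3:6])=[C:7](C)[C:9](C1CC1)=[O:5]>>C[C:2](=[CH2:6])/[C:7](C)=[C:9](/C1CC1)[OH:5]`: H6-O5 forms and H6-C6 breaks, with H6 passing from the methyl carbon C6 to the carbonyl oxygen O5. Around that, the drawing rearranges along the chain: C6-C2 rises to a double bond, C2-C7 drops to a single bond, C7-C9 rises to a double bond and C9-O5 drops to a single bond. The partner reaction for these notes is `C[C:2]([CH3:6])=[C:7](C)[C:9](c1cccnc1)=[O:5]>>C[C:2](=[CH2:6])/[C:7](C)=[C:9](/c1cccnc1)[OH:5]`. The atoms that react are the same in both, C2 carries C6 and a second methyl, and C7 carries one methyl.

The one change is the group on C9. The cyclopropyl member has a three-membered carbon ring there. The 3-pyridyl member has a six-membered ring with one nitrogen. C9 itself neither gains nor loses a bond to hydrogen, and it stands right next to O5, the atom that takes up H6.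

Open questions for myself: how high is the barrier in each member, how far has each of the two bonds come at the transition state, and where does the step end?

Convention for everything below: energies are given in electronic energy at ωB97M-V/def2-TZVP//B3LYP-D3(BJ)/def2-SVP in the gas phase and a barrier is counted from the reactant at its lowest located minimum, unless something else is named. Now the barrier. In the calculation, from the cyclopropyl member to the 3-pyridyl member the barrier in electronic energy above the reactant at its lowest located minimum at ωB97M-V/def2-TZVP//B3LYP-D3(BJ)/def2-SVP in the gas phase goes up by 2.7 kcal/mol, from 29.9 kcal/mol to 32.6 kcal/mol.

On to the transition states. The group sits next to O5, and the bond to ask about is H6-O5, then H6-C6. Definition to keep in mind: bond orders are Wiberg bond orders in the IAO basis, at B3LYP-D3(BJ)/def2-SVP. How do the two bonds stand against each other in each member? H6-C6 and H6-O5 are about equally far along at the transition state of the cyclopropyl member. Then the partner: at the transition state of the 3-pyridyl member, H6-C6 and H6-O5 are about equally far along. Setting the two saddle points side by side, the two members are about the same in the mean share of their change in bond order that the two forming and breaking bonds have made, the share of its change in bond order that H6-O5 has made, the share of its change in bond order that H6-C6 has made and the synchronicity, all at the transition state. On the position along the path, the transition state is central in both members.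

Where does the step end? The products are `[CH2:6]=[C:2](C)/[C:7](C)=[C:9](\[OH:5])C1CC1` and `[CH2:6]=[C:2](C)/[C:7](C)=[C:9](\[OH:5])c1cccnc1`, with the former H6 now on O5. For this pair, the reaction energy in electronic energy between the reactant and the product, each at its lowest located minimum at ωB97M-V/def2-TZVP//B3LYP-D3(BJ)/def2-SVP in the gas phase for the cyclopropyl member, 11.6 kcal/mol, and that for the 3-pyridyl member, 11.1 kcal/mol, are about the same.

A second pair of barriers goes beside the two from above: the barrier in electronic energy above the reactant at its lowest located minimum at B3LYP-D3(BJ)/def2-SVP in the gas phase for the cyclopropyl member, 26.5 kcal/mol, is lower than that for the 3-pyridyl member, 28.7 kcal/mol.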